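The first thought on seeing `[H]/N=[C:2](\NN)[CH2:4][NH:1][CH:7]=O>>[NH:1]=[CH2:4].[H]/N=[C:2](\NN)[CH:7]=O` concerns the formyl group, which must change partners. In the reactant C2 bears an imino group and a hydrazino group, and its remaining neighbour is the methylene carbon C4. C4 is bonded to N1, and N1 carries the formyl carbon C7. On the product side stand two molecules, `[CH2:4]=[NH:1]` and `[H]/N=[C:2](/[CH:7]=O)NN`, and in the second of these C7 is bonded directly to C2. C2-C7 forms while C4-C2 and N1-C7 break, and C4-N1 rises to a double bond. The reacting atoms C2, C4, N1 and C7 make up a ring of four atoms.

The forecaster pictured a concerted fragmentation through this ring. The forecaster reasoned that a four-centre shift of an acyl group would be orbitally disfavoured. It reasoned that N1 would be a poor leaving group in the absence of protonation. The forecaster judged that C7 would be only a weak electrophile, since it was already attached to a nitrogen. The forecaster argued that two sigma bonds would have to stretch while a new bond formed in a tight ring. The forecaster concluded that nothing in the substrate would relieve this cost, and it inferred its figure for the barrier from these points. For the geometry, C2-C7 and C4-C2 were both expected to lie roughly between bonded and nonbonded distances. The forecaster reasoned that bond formation and the two cleavages would progress together, and that the transition state should therefore sit centrally on the path.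

The height of the climb is the next question. The level is ωB97M-V/def2-TZVP//B3LYP-D3(BJ)/def2-SVP in the gas phase and the energies are given in electronic energy, unless something else is named; a barrier is counted from the minimum at the reactant end of the path. The calculation gives a 95.7 kcal/mol barrier in electronic energy above the minimum at the reactant end of the path at ωB97M-V/def2-TZVP//B3LYP-D3(BJ)/def2-SVP in the gas phase. The blind forecast of 58.0 kcal/mol for the barrier in electronic energy above the minimum at the reactant end of the path at ωB97M-V/def2-TZVP//B3LYP-D3(BJ)/def2-SVP in the gas phase came out 37.7 kcal/mol too low. The two ends of the path are separated by a reaction energy in electronic energy between the minima at the two ends of the path at ωB97M-V/def2-TZVP//B3LYP-D3(BJ)/def2-SVP in the gas phase that comes to 30.6 kcal/mol. In the computed profile, the path runs in one stage, and the saddle point has a single imaginary frequency of 869i cm-1. In that mode, of the stretching of the three forming and breaking bonds in the imaginary mode, C2-C7 makes up 47%.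

The geometry of the saddle point comes next, beginning with the new bond. The product end of the path carries a C2-C7 distance of 1.51 Å at the product end of the path. The optimised saddle point has a C2-C7 distance of 1.88 Å at the transition state. The forecast of 2.05 Å for C2-C7 came out 0.17 Å too long. The bond that breaks to C4 starts from a C4-C2 distance of 1.52 Å at the reactant end of the path and is stretched to a C4-C2 distance of 2.18 Å at the transition state. The forecast of 2.10 Å for C4-C2 came out 0.08 Å too short, which counts as a hit. Side by side, C4-C2 at the transition state, 2.18 Å, is longer than C2-C7, 1.88 Å. The remaining bond to break goes from an N1-C7 distance of 1.37 Å at the reactant end of the path to an N1-C7 distance of 1.61 Å at the transition state.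

Electronic structure gives a second view of the same point. By bond order is meant the Wiberg bond order in the IAO basis, by charge the IAO charge, at B3LYP-D3(BJ)/def2-SVP. The three bonds of the ring that form or break carry a bond order of 0.52 for C2-C7 at the transition state, a bond order of 0.26 for C4-C2 and a bond order of 0.71 for N1-C7, and the fourth ring bond has a bond order of 1.38 for C4-N1. On the two carbons that part company, the calculation has C2 going from a charge of 0.24 e on C2 at the reactant end of the path to a charge of 0.12 e on C2 at the transition state, and C4 going from a charge of -0.16 e on C4 at the reactant end of the path to a charge of -0.02 e on C4 at the transition state.

How far has each bond come at the saddle point? C2-C7 has covered 55% of the way to its product bond order, and C4-C2 has covered 73% of the way to its product bond order. N1-C7 has covered 41% of the way to its product bond order. At the transition state, C4-C2 is further along than C2-C7, and C4-C2 is further along than N1-C7 at the transition state. The forecaster expected bond formation and the two cleavages to progress together, but they advance less evenly than that. The three forming and breaking bonds have made 56% of their change in bond order on average at the transition state, with a synchronicity of 0.85 at the transition state. The blind forecast that the transition state would be central holds: the saddle point is central.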